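Notes for later, groups read off first. In the reactant `C[C:2](=O)[C@:6]1(c2cccnc2)[CH:7]=[CH:1][CH:3]=[CH:9]1`, C6 is a ring carbon with no hydrogen and two substituents: an acetyl group, attached through its carbonyl carbon C2, and a pyridine ring, attached through the carbon meta to the ring nitrogen. So all four neighbours of C6 are carbons. C2 carries a methyl group and the carbonyl oxygen. C7 and C9 are the two ring neighbours of C6, and each of them carries one hydrogen. C1 and C3 complete the ring, also with one hydrogen each. As drawn, C7 is double-bonded to C1, C9 is double-bonded to C3, and C1 and C3 are joined by a single bond. The ring has five carbons. The product is `C[C:2](=O)[C@H:7]1[C:6](c2cccnc2)=[CH:9][CH:3]=[CH:1]1`. The step drawn here, read from left to right, is a [1,5]-sigmatropic shift of an acyl group around a cyclopentadiene ring.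

Now the account of the step, following the acetyl group. C2-C6 breaks. C2-C7 forms. That makes one bond broken and one bond formed, and C2 passes from C6 to its ring neighbour C7, taking its methyl group and its oxygen along. The ring then has to redraw its double bonds. C7-C1 drops to a single bond, and so does C3-C9. C6-C9 rises to a double bond, and so does C1-C3.

Check the two atoms at the ends of the move. In the product, C7 is a saturated ring carbon bearing the acetyl group, its hydrogen and its two ring neighbours, C6 and C1. It has four different substituents, and its configuration is drawn. C6 is now a double-bonded ring carbon, and the pyridine ring is still attached to it. The acetyl and pyridine groups therefore stand on adjacent ring carbons, where the reactant had both on C6. C9, C1 and C3 each keep their one hydrogen, and no hydrogen moves anywhere in the step. The pyridine ring is the same at both ends. The product ring again has five carbons and two double bonds, joined by a single bond between C9 and C3.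

How far a bond has come means the share that it has made of its change in Wiberg bond order between the path's two ends; energies are electronic, at B3LYP-D3(BJ)/def2-SVP, in the gas phase, counted from the minimum at the reactant end of the path. 15.5 kcal/mol is the barrier, -9.6 kcal/mol the reaction energy. At the saddle point C2-C7 measures 1.98 Å (bond order 0.36) and C2-C6 measures 1.95 Å (bond order 0.40). On the mean the two forming and breaking bonds have come 46% of their way at the saddle point; the 97 steps of its class computed alike show a median of 50%, eight of ten between 48% and 52%: this step lies under the lower end of that span. Up to a reaction energy of -1.7 kcal/mol, their median, these steps make up the half with the lower reaction energies, with saddle points at a median of 49%; the other half at 50%: within a point of each other: in this class the two halves do not part; this step is of the half with the lower reaction energies. Three classes, computed alike and ordered by their median reaction energies, each with that median and, behind it, the median of how far the bonds have come at its saddle points: a [4+2] cycloaddition of an alpha-oxoketene with an alkyne to a 4H-pyran-4-one, 102 steps: -58.8 kcal/mol, 24%; a Chapman rearrangement, 111 steps: -18.7 kcal/mol, 46%; this step's class, 97 steps: -1.7 kcal/mol, 50%. Eight of ten or more of the steps of this step's class keep within 2 points of its median; allow for as much on a next step of the class.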